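Student: What can I read off this step from its structures, and how far is its reaction energy corrected?

Tutor: Take the drawing as it stands: `FC(F)(F)C[C:2](CC(F)(F)F)=[O+:6][O-:1].C[SH:5]>>C[S:5][C:2](CC(F)(F)F)(CC(F)(F)F)[O:6][OH:1]`.

As drawn, from left to right, this step is an addition of the S-H bond of a single thiol molecule across a carbonyl oxide, computed in the gas phase.

Start at the reacting atoms on the left, where two molecules stand. In the carbonyl oxide, C2 is the central carbon, and it carries two trifluoroethyl groups, each joined through its methylene carbon and ending in a trifluoromethyl group. C2 bears no hydrogen. The six fluorine atoms lie on the two carbons next but one to C2. C2 is double-bonded to O6, which carries the formal positive charge and is joined to O1, which carries the formal negative charge. O1 is the end of a chain of three atoms, C2, O6 and O1, and bears no substituent. The thiol is methanethiol, in which S5 carries a methyl group and H5.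

On the right stands one molecule. Two bonds are new there: C2-S5 forms, and O1-H5 forms. S5-H5 breaks, and C2-O6 drops to a single bond. The sulfur and the hydrogen of the thiol now stand at the two ends of the chain of three atoms. C2 carries a methylthio group, and O1 is the end of a hydroperoxide group on the same carbon. O6 and O1 carry no formal charge on this side.

Both reaction energies are taken between the separate, relaxed molecules of the two sides, the reactant side's energy being taken off the product side's; everything here is at B3LYP-D3(BJ)/def2-SVP in the gas phase, the geometries and harmonic frequencies too; throughout this class two molecules become one; 298.15 K, every species an ideal gas at 1 atm; the entropy term means minus the temperature times the entropy of the product side less that of the reactant side, so lost entropy shows as a plus.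

This step's reaction energy: -44.5 kcal/mol in electronic energy, -26.8 kcal/mol in free energy; the correction is +17.7 kcal/mol.

The entropy term, taken alone, is +13.9 kcal/mol: joining two molecules into one turns translation and rotation into vibration; the rest of the correction, +3.8 kcal/mol, is zero-point energy and thermal enthalpy.

Over all 30,148 computed steps in which two molecules become one, whatever their class, none larger than 28 non-hydrogen atoms, the middle one of the corrections is +18.1 kcal/mol; four in five stay between +16.0 kcal/mol and +19.8 kcal/mol; so the rule by the count of molecules reads, for a step of no known class: its electronic reaction energy plus 18.1 kcal/mol, with 2.1 kcal/mol as the margin. That margin comes from the classes counted, most of them cycloadditions, and does not hold for every class: many steps that join two molecules add only about 15 kcal/mol.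

Among 92 counted steps of this class the median correction is +17.8 kcal/mol; +17.0 kcal/mol to +19.1 kcal/mol holds four in five; the step told here stands inside that range.

The reaction energy in free energy of a further step of this class is estimated as its electronic reaction energy plus 17.8 kcal/mol, the margin being 1.3 kcal/mol, and at least four in five of the counted corrections lie that near the median; the two margins come from how far the corrections scatter; the error of the level itself is in neither.

For this step the count of molecules alone leads to -26.4 kcal/mol, the calculation to -26.8 kcal/mol: a gap of 0.4 kcal/mol, inside the count's margin of 2.1 kcal/mol.

By the class's median, -44.5 kcal/mol plus 17.8 kcal/mol, the estimate for this step is -26.7 kcal/mol: a gap of 0.1 kcal/mol to the computed -26.8 kcal/mol, inside the class's margin of 1.3 kcal/mol; on this step the class's rule is the closer of the two.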